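Look at the nitrogen in the drawing: `C1CC([N+:6]([BH3-:7])=[CH2:2])C1>>C1CC([N:6]([BH2:7])[CH3:2])C1`. N6 carries a cyclobutyl ring, a four-membered ring of carbons attached to it through one ring carbon. N6 is double-bonded to C2, a plain methylene end with two hydrogens and no other group. The third group on N6 is boron B7, which holds three hydrogens, and H7 is one of those. The reactant is a neutral molecule with two formal charges as drawn, plus on N6 and minus on B7. B7 and C2 are both bonded to N6, and no other atom stands between them. In the step drawn, H7 moves across from boron to carbon: B7-H7 breaks, H7-C2 forms, and C2-N6 drops to a single bond. The product carries no formal charges; C2 is now a methyl group, and B7 is left with two hydrogens.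

Of this reaction's class 37 reactions are computed by us and summarised on a card (the numbers of one class's reactions, counted together); each is, as drawn, a hydride shift from boron to carbon in the Lewis adduct of a borane and an imine; without exception they start from the adduct of borane or dimethylborane and an imine of formaldehyde, and have their barrier counted from that adduct, not from the free reactants. The setting: electronic energy, ωB97M-V/def2-TZVP//B3LYP-D3(BJ)/def2-SVP, the gas phase; a barrier is measured from the minimum at the reactant end of the path. From 22.3 kcal/mol to 27.5 kcal/mol run the middle eight tenths of the card's barriers; the median of all is 25.5 kcal/mol. The card's test on itself: each member is left out in turn and given the median of the others; the mean absolute error is 1.9 kcal/mol, and 68% of the estimates lie within two kcal/mol. For this reaction the estimate, the median of the other members, is 25.4 kcal/mol. 29.1 kcal/mol is the barrier from this reaction's own calculation. Against the card's middle eight tenths this barrier lies over the span's upper end. Estimate and calculation lie 3.7 kcal/mol apart, the estimate too low; on the mean the card errs by 1.9 kcal/mol, so this miss is the larger. At the saddle point, in eight of ten of the card's reactions H7-C2 measures between 1.89 Å and 2.07 Å; the card's estimate is 1.95 Å, the calculated length 2.04 Å; in eight of ten of the card's reactions B7-H7 measures between 1.25 Å and 1.27 Å; the card's estimate is 1.26 Å, the calculated length 1.25 Å.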